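In the aldehyde `[O:8]=[CH:3]CF` the carbonyl carbon C3 bears a fluoromethyl group and one hydrogen. The chloro member pairs it with the diene `[CH2:6]=[C:9](C)[C:5](=[CH2:4])Cl`, the methoxy member with the diene `[CH2:6]=[C:9](C)[C:5](=[CH2:4])OC`, and each diene carries a methyl group on C9. The one change is the group on C5. The reactions as drawn are `C[C:9](=[CH2:6])[C:5](Cl)=[CH2:4].FC[CH:3]=[O:8]>>C[C:9]1=[C:5](Cl)[CH2:4][O:8][C@H:3](CF)[CH2:6]1` for the chloro member and `CO[C:5]([C:9](C)=[CH2:6])=[CH2:4].FC[CH:3]=[O:8]>>CO[C:5]1=[C:9](C)[CH2:6][C@H:3](CF)[O:8][CH2:4]1` for the methoxy member. Two bonds form, C6-C3 and C4-O8, and a ring of six atoms closes. C3-O8, C4-C5 and C6-C9 drop to single bonds, and C9-C5 rises to a double bond. C5 itself takes on no new bond, and the group on it stands next to C4, the diene end that receives the oxygen. C6, the other diene end, is bonded to C9.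

The forecaster reasoned that the fluoromethyl group would make the aldehyde electron-poor. It reasoned that the barrier would depend mainly on how easily the diene gives electron density to C3. A group on C5 was thought to have only a weak direct effect on the charge of the forming allyl fragment. The lone pair of the methoxy group should raise the highest occupied orbital and make the whole diene more nucleophilic. The chloro group was thought to be a much weaker donor, and it should leave the diene less reactive. The forecaster concluded that the methoxy member would have the lower barrier.

The level is ωB97M-V/def2-TZVP//B3LYP-D3(BJ)/def2-SVP in the gas phase, the energies are given in electronic energy and a barrier is counted from the separated molecules, unless something else is named. The members are compared by their exo transition states, and the endo ones are left out. The blind forecast that the methoxy member would have the lower barrier does not hold: the barrier in electronic energy above the separated molecules at ωB97M-V/def2-TZVP//B3LYP-D3(BJ)/def2-SVP in the gas phase for the chloro member, 23.4 kcal/mol, is lower than that for the methoxy member, 26.1 kcal/mol. As for the size of the gap, the blind forecast of 1.5 kcal/mol for the gap by which the methoxy member would lie below the other, both barriers taken in electronic energy above the separated molecules at ωB97M-V/def2-TZVP//B3LYP-D3(BJ)/def2-SVP in the gas phase, came out 4.2 kcal/mol too large. In the calculation, the barrier in electronic energy above the separated molecules at ωB97M-V/def2-TZVP//B3LYP-D3(BJ)/def2-SVP in the gas phase of the chloro member lies 2.7 kcal/mol below that of the methoxy member. The barrier in electronic energy above the separated molecules at B3LYP-D3(BJ)/def2-SVP in the gas phase for the methoxy member, 19.3 kcal/mol, is higher than that for the chloro member, 17.1 kcal/mol.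

Each member's transition state comes next, taken one bond at a time. The charges are IAO charges and the bond orders are of Wiberg's kind, in the IAO basis, at B3LYP-D3(BJ)/def2-SVP. The atom next to the changed group is C4, and the bond it forms is C4-O8. The two members are about the same in the share of its change in bond order that C4-O8 has made, the charge on C6 and the charge on C3, all at the transition state. The next bond to ask about is C6-C3. The share of its change in bond order that C6-C3 has made at the transition state of the methoxy member, 53%, is larger than that at the transition state of the chloro member, 47%. Inside the methoxy member, at the transition state of the methoxy member, C4-O8 is less advanced than C6-C3. Along the path, the transition state is central in both members. On the product side, the reaction energy in electronic energy between the separate, relaxed molecules of the two sides at ωB97M-V/def2-TZVP//B3LYP-D3(BJ)/def2-SVP in the gas phase for the methoxy member, -25.7 kcal/mol, is higher than that for the chloro member, -32.2 kcal/mol. Back at C4, the charge on C4 at the transition state of the chloro member, -0.15 e, is more positive than that at the transition state of the methoxy member, -0.22 e. Does the barrier go along with the charge on C4 at the transition state? In this pair the lower barrier in electronic energy above the separated molecules at ωB97M-V/def2-TZVP//B3LYP-D3(BJ)/def2-SVP in the gas phase goes with the less negative charge on C4 at the transition state.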